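`C=[C:5]([NH:6]N)[CH2:8][C:4]#N`

Four atoms carry every change in this step: N6, C5, C8 and C4, and at the saddle point they close a ring of four atoms. Before any energy is quoted, it is worth asking what the drawn structures alone commit us to.

The reactant is `C=[C:5]([NH:6]N)[CH2:8][C:4]#N`. In it C5 holds a terminal methylene group, the hydrazine nitrogen N6 and the methylene carbon C8, and C8 in turn holds the cyano carbon C4. The products are `C=[C:5]=[CH2:8]` and `N#[C:4][NH:6]N`. Reading one side against the other, N6-C4 forms, while C8-C4 breaks and N6-C5 breaks. C8-C5 rises to a double bond, which leaves C5 as the central carbon of the three-carbon product. The cyano group thus passes from carbon to nitrogen, and the molecule parts into two fragments.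

What has to be known next? How high is the saddle point above the reactant minimum? How much does that figure depend on the level chosen to evaluate it? And what does the dispersion term contribute? The saddle point and the minima on both sides were optimised at B3LYP-D3(BJ)/def2-SVP, and every other level is a single point on those structures.

A convention comes before any value: what follows is electronic energy at B3LYP-D3(BJ)/def2-SVP in the gas phase wherever nothing else is named, with each barrier counted from the minimum at the reactant end of the path.

On the height, the barrier in electronic energy above the minimum at the reactant end of the path in the gas phase, always with the saddle point and the minima on both sides as optimised at B3LYP-D3(BJ)/def2-SVP, comes to 88.0 kcal/mol at B3LYP-D3(BJ)/def2-SVP, 87.6 kcal/mol at B3LYP/def2-SVP and 94.1 kcal/mol at M06-2X/def2-TZVP.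

The reaction energy is a separate question: where does the product minimum lie against the reactant minimum? At the geometry's own level the answer is a 37.7 kcal/mol reaction energy in electronic energy between the minima at the two ends of the path at B3LYP-D3(BJ)/def2-SVP in the gas phase. With the dispersion term left out, the same structures yield a 35.0 kcal/mol reaction energy in electronic energy between the minima at the two ends of the path at B3LYP/def2-SVP//B3LYP-D3(BJ)/def2-SVP in the gas phase. The third level returns a 38.3 kcal/mol reaction energy in electronic energy between the minima at the two ends of the path at M06-2X/def2-TZVP//B3LYP-D3(BJ)/def2-SVP in the gas phase.

Now the shifts of the barrier against the geometry's own level, in the same order of levels. For the dispersion term the computed result is that at B3LYP-D3(BJ)/def2-SVP, in electronic energy, the D3(BJ) dispersion term moves the barrier, counted from the minimum at the reactant end of the path, by 0.4 kcal/mol, which counts as about the same. As for the remaining level, set against B3LYP-D3(BJ)/def2-SVP, M06-2X/def2-TZVP//B3LYP-D3(BJ)/def2-SVP raises the barrier, counted from the minimum at the reactant end of the path, by 6.1 kcal/mol, both in electronic energy in the gas phase.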